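We stand at the reactant end of the path, with two molecules on the board, and we write the whole change down at once: `c1ccc([C:1]#[N+:7][CH2-:5])cc1.CC(C)[C:2]#[CH:3]>>CC(C)[C:2]1=[CH:3][CH2:5][N:7]=[C:1]1c1ccccc1`. Let us read the left-hand partner atom by atom. A phenyl ring hangs on C1. C1 is joined by a triple bond to N7, and N7 wears the formal positive charge. N7 in turn holds C5, a methylene end with the formal negative charge. The second molecule is a terminal alkyne: C2 bears the isopropyl group, C3 bears one hydrogen, and a triple bond joins the two. The step drawn here, read from left to right, is a 1,3-dipolar cycloaddition of a nitrile ylide to an alkyne.

Now the right-hand side. The product as drawn holds a five-membered ring and carries no formal charges. Walking round that ring, we meet C1, C2, C3, C5 and N7, then come back to C1. Two bonds form: C1-C2 and C5-C3. Each of them joins a carbon of the alkyne to a carbon of the left-hand partner. The phenyl ring stays on C1 and the isopropyl group stays on C2, and these two carbons are neighbours in the ring. C2-C3 is drawn triple on the left and double on the right. In the ring, N7 is doubly bonded to C1 and singly bonded to C5. The hydrogen on C3 and the two hydrogens on C5 stay where they are.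

Two conventions go on the board now. Charges are IAO charges and bond orders are Wiberg bond orders in the IAO basis. Unless something else is named, barriers are counted from the complex of the two partners and given in electronic energy, in the gas phase, at B3LYP-D3(BJ)/def2-SVP.

We keep our eyes on the atoms that have to meet, C1 with C2 and C5 with C3: 25% of the way along the stretch of the path in which the bonds change, the electronic energy at B3LYP-D3(BJ)/def2-SVP in the gas phase lies 12.8 kcal/mol above the complex of the two partners; C1-C2 measures 2.53 Å (bond order 0.17), C5-C3 measures 2.48 Å (0.19).

Where does the transition state lie? The transition state is reached at 28% of the stretch of the path in which the bonds change. How high is the climb to it? The calculation gives a 12.9 kcal/mol barrier above the complex of the two partners, in electronic energy at B3LYP-D3(BJ)/def2-SVP in the gas phase. Next to it stands a 14.2 kcal/mol barrier above the complex of the two partners, in electronic energy at ωB97M-V/def2-TZVP//B3LYP-D3(BJ)/def2-SVP in the gas phase. And how much of the bond change has happened at that saddle point? The two forming bonds have made 20% of their change in bond order at the transition state, on average: by that measure (under 40% early, over 60% late) it is early; where it lies on the way, in per cent of the stretch, is another measure. Seen as a whole, the path has a single stage.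

We return to the same two pairs, C1 with C2 and C5 with C3: 73% of the way along the stretch of the path in which the bonds change, the electronic energy at B3LYP-D3(BJ)/def2-SVP in the gas phase lies 30.6 kcal/mol below the complex of the two partners; C1-C2 measures 2.04 Å (bond order 0.76), C5-C3 measures 1.71 Å (0.91).

From the point at 73% of that stretch the energy has 52.9 kcal/mol yet to fall to the minimum at the product end of the path. The step carries a -83.5 kcal/mol reaction energy between the minima at the two ends of the path, in electronic energy at B3LYP-D3(BJ)/def2-SVP in the gas phase.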